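Problem as set: the reactant `CC(C)[C@H](N)[C@H](O)C=O` falls apart into `N/C=C\O` and `CC(C)C=O`, written with labels as `C[CH:7](C)[C@H:1](N)[C@H:9](O)[CH:6]=O>>N/[CH:1]=[CH:9]\O.C[CH:7](C)[CH:6]=O`. How high is the barrier above the reactant, and which of C7-C6 and C9-C6 is further along at the transition state? The RGD1 data set gives the saddle point and the energies: electronic energies at B3LYP-D3/TZVP in the gas phase, each side as the set optimised it, each molecule on its own. Ours, on the set's geometries, are the bond orders (Wiberg, IAO basis) and the IAO charges, at B3LYP-D3(BJ)/def2-SVP. The set assigned the saddle point to this reaction with a trained classifier, and it reports no path followed from it at a DFT level.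

Solution. Read the structures. In the reactant, C1 carries the amino group and the isopropyl carbon C7. Its neighbour C9 carries the hydroxyl group and the formyl carbon C6. In the products C7 and C6 are bonded to each other in the aldehyde, and C1 and C9 are left as the alkene carbons of the other fragment. So C7-C6 forms, C9-C6 breaks and C1-C7 breaks. The reacting atoms C1, C7, C6 and C9 make a ring of four at the transition state.

What would one guess without numbers? The forecaster reasoned that a four-centre arrangement of carbons has poor overlap and no hydrogen to mediate the change, so it expected a very high barrier. It thought the amino and hydroxyl groups and the formyl pi system would take a little off that. The forecaster reasoned that the amino group weakens the bond to C7, so this bond should be strongly stretched. The forecaster pictured C6 staying closer to C9 while bridging toward C7, and it expected that bond to be clearly broken too.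

Now the computed energies. The climb comes out as a 69.5 kcal/mol barrier above the reactant. The blind forecast of 95.0 kcal/mol for the barrier lies 25.5 kcal/mol over the calculated value. The two sides differ by a reaction energy that comes to 19.6 kcal/mol. For the back reaction the calculation has a reverse barrier above the separate products that comes to 49.9 kcal/mol.

Next, the geometry of the four-atom ring. The optimised saddle point shows 2.04 Å for C7-C6 and 1.57 Å for C9-C6 and 2.54 Å for C1-C7 at the transition state. On the bond to the isopropyl carbon: the forecast of 2.40 Å for C1-C7 is 0.14 Å shorter than the calculated value and counts as a hit. For the formyl side, the forecast of 2.10 Å for C9-C6 is 0.53 Å longer than the calculated value.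

How far has each bond changed? In bond-order terms, C7-C6 has made 50% of its change in bond order, and C9-C6 has made 13% of its change in bond order. For the remaining breaking bond, C1-C7 has made 79% of its change in bond order. That answers the second question: at the transition state, C7-C6 is further along than C9-C6.

The answer: a barrier of 69.5 kcal/mol above the reactant at B3LYP-D3/TZVP; C7-C6 further along than C9-C6 at the transition state.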